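In `[CH:3]#[N+:2][NH-:8]` the carbon C3 carries one hydrogen and the end nitrogen N8 carries one hydrogen, with the formal positive charge on N2 and the formal negative charge on N8. In `COc1ccccc1C[C:1]#[CH:4]` the triple bond joins C4, which carries one hydrogen, to C1, which carries a methylene group; that methylene group leads to a benzene ring with a methoxy group on the neighbouring ring carbon. The product is `COc1ccccc1C[c:1]1[cH:3][n:2][nH:8][cH:4]1`.

The step drawn here, read from left to right, is a 1,3-dipolar cycloaddition of a nitrile imine to an alkyne.

Which bonds join the two molecules? C3-C1 forms, and it joins the carbon of the nitrile imine to the alkyne carbon that carries the methylene group. N8-C4 forms, and it joins the end nitrogen to the alkyne carbon that carries hydrogen.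

What ring results as drawn? The product holds a ring of five atoms, with N2 and N8 adjacent and C3, C1 and C4 in a row. C3-N2 and C1-C4, each a triple bond in the reactants, are ring bonds in the product. The product carries no formal charge, and its one carbon substituent stands on C1, between C3 and C4.

The zero of every barrier is the separated molecules; one level serves throughout, B3LYP-D3(BJ)/def2-SVP, and the energies are electronic; the structures are the gas-phase ones throughout, and a solvent model is laid on them in single-point calculations.

For this step a barrier of 6.3 kcal/mol in the gas phase stands beside one of 8.9 kcal/mol in a conductor-like polarizable continuum model of acetonitrile, a shift of +2.6 kcal/mol with the change of medium.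

Looking at all 341 counted steps of this class, the barrier shifts by a median of +2.1 kcal/mol, in eight of ten steps by +1.3 kcal/mol to +3.1 kcal/mol; this step is one of the counted; it lies within that span.

With a further step of the class in view, the class's rule gives that step's barrier in the conductor-like model of acetonitrile as the one in the gas phase plus 2.1 kcal/mol; the margin that goes with the estimate is 1.0 kcal/mol (so far does the span reach from its median); no error of a continuum model is in that margin, only the spread of the shift.

Worked through for this step, 6.3 kcal/mol plus 2.1 kcal/mol equals 8.4 kcal/mol, while the conductor-like model of acetonitrile gives 8.9 kcal/mol; the gap, 0.5 kcal/mol, lies inside the margin; the barrier in the gas phase, left as it is, lies 2.6 kcal/mol from the value computed in the conductor-like model of acetonitrile.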